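On seeing `[H]/N=[CH:2]\[CH:9](C)[C:3](N)=[O:6]` beside `[H]/N=[CH:2]\[O:6]/[C:3](N)=[CH:9]/C`, the forecaster thought of a migration of the imine carbon C2 across a backbone of three atoms. The drawn structures fix the bookkeeping. In the reactant C2 is bonded to the saturated carbon C9, which also bears a methyl group and the amide carbon C3. In the product C2 is bonded to the former carbonyl oxygen O6. C2-C9 breaks and C2-O6 forms. C3-O6 drops to a single bond, and C3-C9 rises to a double bond. The reacting atoms C2, C9, C3 and O6 close a ring of four atoms at the transition state.

The forecaster reasoned that a shift through four centres would lack the orbital advantage of a ring of six. It thought that the imine carbon could lend some help through its own pi system and through the lone pair on its nitrogen. The forecaster argued that the carbon-carbon sigma bond would still have to be largely broken before the new carbon-oxygen bond was well formed, so the cost should be great. The forecaster judged that the amide nitrogen would make the oxygen a readier partner for the incoming carbon. It thought that the methyl group would steady the developing double bond. In the forecaster's view neither effect would be enough to make the shift easy, so a high barrier was expected. The forecaster reasoned further that the product would give up the special stability of the amide and should therefore lie above the reactant. From this the forecaster concluded that the transition state would look like the product. The old carbon-carbon bond was expected to be stretched well beyond its normal length, and the new carbon-oxygen bond was expected to be already fairly short.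

The geometry comes before any energy. The breaking bond starts as C2-C9 at 1.52 Å at the reactant end of the path, and the calculation then gives C2-C9 at 2.09 Å at the transition state. On this distance, the forecast of 2.12 Å for C2-C9 came out 0.03 Å too long, which counts as a hit. For the forming bond the calculation gives C2-O6 at 1.74 Å, on the way to C2-O6 at 1.37 Å at the product end of the path. On this distance, the blind forecast of 1.92 Å for C2-O6 at the transition state came out 0.18 Å too long.

How far have the bonds come at the saddle point? For that question, the charges are IAO charges and the bond orders are of Wiberg's kind, in the IAO basis, at B3LYP-D3(BJ)/def2-SVP. The calculation gives a bond order of 0.51 for C2-O6 at the transition state and a bond order of 0.42 for C2-C9. The two backbone bonds of the ring show a bond order of 1.22 for C3-C9 and a bond order of 1.30 for C3-O6. Counted against the product values, C2-O6 has covered 49% of the way to its product bond order, and C2-C9 has covered 58% of the way to its product bond order. As for the course of the change, along the path the bonds change in one stage. On average, the two forming and breaking bonds have made 54% of their change in bond order on average at the transition state. On the place of the saddle point along the path, the blind forecast that the transition state would be late does not hold: this is a central transition state.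

The charges tell how the electrons are shared out within the ring. The migrating carbon goes from C2 with a charge of 0.05 e at the reactant end of the path to C2 with a charge of 0.18 e at the transition state. The carbon that it leaves goes from C9 with a charge of -0.18 e at the reactant end of the path to C9 with a charge of -0.32 e at the transition state. The oxygen that receives it goes from O6 with a charge of -0.48 e at the reactant end of the path to O6 with a charge of -0.43 e at the transition state.

The energies remain. By convention, what follows is electronic energy at ωB97M-V/def2-TZVP on geometries from B3LYP-D3(BJ)/def2-SVP in the gas phase wherever nothing else is named, with each barrier counted from the minimum at the reactant end of the path. Between the two minima the calculation gives a reaction energy of 22.2 kcal/mol in electronic energy between the minima at the two ends of the path at ωB97M-V/def2-TZVP//B3LYP-D3(BJ)/def2-SVP in the gas phase. How high does the ring of four atoms stand above the reactant? The functional of the geometry optimisation itself gives a barrier in electronic energy above the minimum at the reactant end of the path at B3LYP-D3(BJ)/def2-SVP in the gas phase that comes to 61.4 kcal/mol. A second functional on the same geometries gives a barrier in electronic energy above the minimum at the reactant end of the path at M06-2X/def2-TZVP//B3LYP-D3(BJ)/def2-SVP in the gas phase that comes to 64.3 kcal/mol. The third calculation gives a barrier in electronic energy above the minimum at the reactant end of the path at ωB97M-V/def2-TZVP//B3LYP-D3(BJ)/def2-SVP in the gas phase that comes to 64.4 kcal/mol. On the height of the barrier, the blind forecast of 52.0 kcal/mol for the barrier in electronic energy above the minimum at the reactant end of the path at ωB97M-V/def2-TZVP//B3LYP-D3(BJ)/def2-SVP in the gas phase came out 12.4 kcal/mol too low.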